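Let us put the two structures on the board, `COc1ccc([C@@H:9]([CH:1]=[CH2:4])[O:2][C:5]#[N:6])cc1` on the left and `COc1ccc(/[CH:9]=[CH:1]\[CH2:4][N:6]=[C:5]=[O:2])cc1` on the right, and start where the forecaster starts. The forecaster thought of a sigmatropic shift through a cyclic arrangement of the reacting atoms. It reasoned that the isocyanate would be the more stable of the two sides, and that this driving force should keep the transition state from being late.

Before we go on, we read what the drawing itself says. O2 links C9 to the cyanate carbon C5, and C5 carries N6 at its outer end. C9 also bears the vinyl group, C1 and C4, and the ring with the methoxy group. In the product N6 is attached to C4. The bond O2-C9 breaks and the bond N6-C4 forms. Between C9 and C1 the product has a double bond, and C4 is now a methylene carbon singly bonded to C1. The bond O2-C5 rises from single to double, and the bond C5-N6 drops from triple to double.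

Then come the substituents. The forecaster reasoned that the methoxy-bearing ring on C9 would take up any positive charge that might build there as the oxygen leaves. It expected the oxygen to depart readily, and it expected this to bring the barrier down. From this the forecaster inferred that the leaving oxygen should be considerably stretched while the contact from nitrogen to carbon should still be long. With one bond much lengthened and the other not yet made, the forecaster judged that the transition state would be central between the two sides.

Now we turn to the optimised saddle point, where the reacting atoms form a ring of six atoms. We begin with the bond that goes. At the start we have an O2-C9 distance of 1.49 Å at the reactant end of the path, and the calculation finds an O2-C9 distance of 2.07 Å at the transition state. On this distance, the forecast of 2.05 Å for O2-C9 is 0.02 Å shorter than the calculated value and counts as a hit.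

Next we look across the ring at the nitrogen end. The saddle point shows an N6-C4 distance of 2.65 Å, and the finished bond has an N6-C4 distance of 1.44 Å at the product end of the path. The blind forecast of 2.28 Å for N6-C4 at the transition state is 0.37 Å shorter than the calculated value.

How high does the molecule have to climb to reach this geometry? A word on conventions: unless something else is named, an energy here is an electronic energy at ωB97M-V/def2-TZVP on geometries from B3LYP-D3(BJ)/def2-SVP in the gas phase, and a barrier is counted from the reactant at its lowest located minimum. The computed climb is a barrier in electronic energy above the reactant at its lowest located minimum at ωB97M-V/def2-TZVP//B3LYP-D3(BJ)/def2-SVP in the gas phase that comes to 18.1 kcal/mol. As for that height, the blind forecast of 19.0 kcal/mol for the barrier in electronic energy above the reactant at its lowest located minimum at ωB97M-V/def2-TZVP//B3LYP-D3(BJ)/def2-SVP in the gas phase lies 0.9 kcal/mol over the calculated value and counts as a hit. On the other side of the saddle point we find a reaction energy of -25.8 kcal/mol in electronic energy between the separate, relaxed molecules of the two sides at ωB97M-V/def2-TZVP//B3LYP-D3(BJ)/def2-SVP in the gas phase.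

What remains is where along the way the saddle point stands. We need a measure for that: the bond orders are of Wiberg's kind, in the IAO basis and the charges are IAO charges, at B3LYP-D3(BJ)/def2-SVP. For the departing oxygen, O2-C9 has made 62% of its change in bond order at the transition state, and for the arriving nitrogen, N6-C4 has made 11% of its change in bond order. We note as well that on average the two forming and breaking bonds stand at 37% of their change in bond order. Regarding the position of the saddle point, the blind forecast that the transition state would be central does not hold: the transition state is early.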